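Let's start with what you can read off the two drawings. On one side stands the azide `COC(=O)[N:8]=[N+:5]=[N-:4]`. Its end nitrogen N8 carries a methoxycarbonyl group, N5 sits in the middle, and the other end nitrogen, N4, carries no group at all. On the other side stands the alkyne `CC(=O)OC[C:3]#[C:2]C`. Its triple bond joins C3 and C2: C2 bears a methyl group and C3 bears an acetoxymethyl group.

What can these two molecules do? Each end of the azide must find one end of the triple bond, and you have two ways to pair them. Path 1 is drawn as `COC(=O)[N:8]=[N+:5]=[N-:4].CC(=O)OC[C:3]#[C:2]C>>COC(=O)[n:8]1[n:5][n:4][c:3](COC(C)=O)[c:2]1C`, where N8-C2 and N4-C3 form. Path 2 is drawn as `COC(=O)[N:8]=[N+:5]=[N-:4].CC(=O)OC[C:3]#[C:2]C>>COC(=O)[n:8]1[n:5][n:4][c:2](C)[c:3]1COC(C)=O`, where N8-C3 and N4-C2 form. Either way you get a five-membered ring with three nitrogens in a row. So the bonds to be made are of the same kind, and what differs is the neighbourhood. Path 1 puts the methyl group on the carbon bonded to N8, and path 2 puts the acetoxymethyl group there.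

What would a forecaster expect from the structures alone? The forecaster reasoned that the two alkyne ends would differ little electronically. It argued, mistakenly, that the weak push of the methyl group and the weak pull of the acetoxymethyl group would largely cancel, when in fact a push and a pull from opposite ends polarise the triple bond in the same direction. That supposed cancellation would leave the groups beside N8 to decide the matter. The forecaster reasoned that path 2 would place the acetoxymethyl group next to the ester group on N8, with the two carbonyl dipoles repelling each other. The forecaster thought that path 1 would place only the small methyl group there, with the acetoxymethyl group beside the unsubstituted N4. The forecaster expected that path 1 would have the lower barrier. The forecaster judged that the gap would be small, because the side chain could rotate away.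

The setting, unless another is named: electronic energy, ωB97M-V/def2-TZVP//B3LYP-D3(BJ)/def2-SVP, the gas phase, with a barrier measured from the separated molecules. Turning to the barriers, the blind forecast that path 1 would have the lower barrier holds: the barrier in electronic energy above the separated molecules at ωB97M-V/def2-TZVP//B3LYP-D3(BJ)/def2-SVP in the gas phase on path 2, 21.1 kcal/mol, is higher than that on path 1, 19.8 kcal/mol. The blind forecast of 1.5 kcal/mol for the gap by which path 1 would lie below the other, both barriers taken in electronic energy above the separated molecules at ωB97M-V/def2-TZVP//B3LYP-D3(BJ)/def2-SVP in the gas phase, came out 0.2 kcal/mol too large, which counts as a hit. In the calculation, path 1 is favoured over path 2, of the paths computed, and the barrier in electronic energy above the separated molecules at ωB97M-V/def2-TZVP//B3LYP-D3(BJ)/def2-SVP in the gas phase of path 1 lies 1.3 kcal/mol below that of path 2.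

Now, what sets the two transition states apart? You need the distances of the new bonds, and you need to know how their progress is read. The charges are IAO charges and the bond orders are of Wiberg's kind, in the IAO basis, at B3LYP-D3(BJ)/def2-SVP. Path 1 brings N8 to C2 and N4 to C3, and the reacting atoms form a ring of five atoms at the transition state. Look at the two distances there: N4-C3 at the transition state of path 1, 2.14 Å, is shorter than N8-C2, 2.27 Å. Is one new bond running ahead of the other, then? At the transition state of path 1, N4-C3 and N8-C2 are about equally far along. Path 2 pairs the atoms the other way. N8-C3 at the transition state of path 2, 2.20 Å, is longer than N4-C2, 2.14 Å, and at the transition state of path 2, N4-C2 and N8-C3 are about equally far along. Where do these saddle points stand along their paths? The transition state is early in both paths.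

Next, the charges. At the azide ends, the two paths are about the same in the charge on N8 and the charge on N4, all at the transition state. Now move to the alkyne carbons. Path 1 has C2 with a charge of 0.04 e at the transition state of path 1 and C3 with a charge of -0.08 e. Path 2 has C2 with a charge of -0.03 e at the transition state of path 2 and C3 with a charge of -0.04 e.

What about the two products? The reaction energy in electronic energy between the separate, relaxed molecules of the two sides at ωB97M-V/def2-TZVP//B3LYP-D3(BJ)/def2-SVP in the gas phase on path 1, -69.1 kcal/mol, is lower than that on path 2, -67.4 kcal/mol. And how do the barriers look at the level of the geometries? The barrier in electronic energy above the separated molecules at B3LYP-D3(BJ)/def2-SVP in the gas phase on path 2, 13.6 kcal/mol, and that on path 1, 13.1 kcal/mol, are about the same.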